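The structures of `COc1cccc([C:3]2=[CH:6][CH2:1]N(C)[CH2:7]2)c1>>COc1cccc(-[c:3]2[cH:6][cH:1]n(C)[cH:7]2)c1.[H][H]` place a meta-methoxyphenyl group on C3 of the ring and a methyl group on its nitrogen. The step drawn here, read from left to right, is a loss of dihydrogen from a five-membered ring (a 1,4-elimination across the ring).

The reactant is a dihydropyrrole, a ring of one nitrogen and the four carbons C1, C6, C3 and C7, with one carbon-carbon double bond, C6-C3. The ring nitrogen is a tertiary amine nitrogen, bonded to C1, to C7 and to the methyl group. C1 and C7 are the two methylene carbons of the ring, and they flank this nitrogen. C1 bears H1 and a second hydrogen, and its other carbon neighbour is C6. C7 bears H7 and a second hydrogen, and its other carbon neighbour is C3. C6 carries one hydrogen. C3 carries none: its three bonds run to C6, to C7 and to the benzene ring. The methoxy group stands on that benzene ring, meta to the bond from the ring to C3. H1 and H7 therefore sit on the two carbons attached to the nitrogen, with C6 and C3 forming the carbon path between those carbons. The bonds H1-C1 and C7-H7 break, and H1-H7 forms. C1-C6 rises to a double bond, C3-C7 rises to a double bond, and C6-C3 drops to a single bond. The product `COc1cccc(-[c:3]2[cH:6][cH:1]n(C)[cH:7]2)c1` holds a pyrrole ring, in which C1 and C7 each bear one hydrogen, and it appears beside dihydrogen, `[H][H]`.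

Geometries from B3LYP-D3(BJ)/def2-SVP; on them electronic energies in the gas phase, barriers from the reactant at its lowest located minimum. The barrier of this step: 45.9 kcal/mol at B3LYP-D3(BJ)/def2-SVP; 46.6 kcal/mol at B3LYP-D3(BJ)/def2-TZVP; the move, +0.7 kcal/mol. Eight of ten of the 149 steps of its class computed alike show a move between +0.3 kcal/mol and +1.7 kcal/mol, with a median of +0.9 kcal/mol: this step lies inside that span. What to allow for on a next step of this class computed alike: 0.8 kcal/mol around the barrier at B3LYP-D3(BJ)/def2-SVP with the class's median added, as in eight of ten or more of these steps. On this step itself 45.9 kcal/mol with the median added gives 46.8 kcal/mol, 0.2 kcal/mol from the 46.6 kcal/mol at B3LYP-D3(BJ)/def2-TZVP: within that allowance.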